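Exam question: follow the step `COC(=O)[C:5](/[CH:4]=[CH:3]/COC[CH:9]=[CH2:8])=[CH2:1]>>COC(=O)[C:5]1=[CH:4][C@@H:3]2COC[C@@H:9]2[CH2:8][CH2:1]1` along its path and state how high its barrier is.

C5 carries the ester group and is doubly bonded to the methylene end C1. C4 links C5 to C3, and C3 and C4 are doubly bonded. On C3 stands a methylene group, then the ether oxygen, then a second methylene group, which is attached to C9. C9 and C8 are the two carbons of the terminal double bond, and C8 is a methylene end.

Two bonds must form, C3-C9 and C1-C8. C4-C5 rises to a double bond. C3-C4 drops to a single bond, C5-C1 drops to a single bond and C9-C8 drops to a single bond. The product as drawn holds a ring of five atoms with the ether oxygen in it, fused to a ring of six atoms that bears the ester group.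

The step drawn here, read from left to right, is an intramolecular Diels-Alder reaction.

The ester on C5 should make the four-carbon unit from C1 to C3 electron-poor, and the terminal alkene at C9 and C8 should stay unactivated. From the structures one would expect no strong pairing of the two reacting units. The forecaster reasoned that the tether would do little to lower the electronic barrier; it reasoned that the short link should raise it a little. The forecaster expected C3-C9 to form before C1-C8 because the tether should hold C3 and C9 close and C1 and C8 would have to swing in from a greater distance. The forecaster thought that the ester should make C1 the less nucleophilic end. The path should run in one stage, and its transition state should be central, near the middle of the path.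

For the numbers that now come, here the level is B3LYP-D3(BJ)/def2-SVP in the gas phase, energies are told in electronic energy and a barrier is measured from the minimum at the reactant end of the path, save where something else is named. Likewise, by bond order is meant the Wiberg bond order in the IAO basis.

For C3-C9 and C1-C8, at 4% of the stretch of the path in which the bonds change, the electronic energy at B3LYP-D3(BJ)/def2-SVP in the gas phase is 7.3 kcal/mol above the minimum at the reactant end of the path, with C3-C9 at 2.71 Å (bond order 0.05), C1-C8 at 2.68 Å (0.07).

Where does the transition state lie? The transition state is reached at 42% of the stretch of the path in which the bonds change. The blind forecast that the transition state would be central does not hold: at the transition state the two forming bonds stand, on average, at 32% of their change in bond order; under 40% counts as early and over 60% as late, so it is early; the per cent of the stretch measures something else, the place on the way.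

Do C3-C9 and C1-C8 change together or one after the other? C3-C9 reaches half of its change at 58% of the stretch of the path in which the bonds change; C1-C8 reaches half of its change at 48% of that stretch. The blind forecast that C3-C9 would change before C1-C8 along the path has the numbers leaning against it: they put C1-C8 ahead, though not by enough on every measure for a firm call.

How many stages does the path have? The forecast that the path would run in one stage holds: the path runs in one stage.

How high is the barrier? The calculation gives a 19.7 kcal/mol barrier at ωB97M-V/def2-TZVP//B3LYP-D3(BJ)/def2-SVP in the gas phase, in electronic energy, above the minimum at the reactant end of the path. For the path itself, the calculation finds a 14.6 kcal/mol barrier at B3LYP-D3(BJ)/def2-SVP in the gas phase, in electronic energy, above the minimum at the reactant end of the path. The blind forecast of 24.0 kcal/mol for the barrier in electronic energy above the minimum at the reactant end of the path at B3LYP-D3(BJ)/def2-SVP in the gas phase turned out 9.4 kcal/mol too high.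

Turning again to C3-C9 and C1-C8, one finds that at 97% of the stretch of the path in which the bonds change, the electronic energy at B3LYP-D3(BJ)/def2-SVP in the gas phase is 29.5 kcal/mol below the minimum at the reactant end of the path, with C3-C9 at 1.74 Å (bond order 0.89), C1-C8 at 1.58 Å (0.98). The point at 97% of that stretch is not the path's end: its energy stands 13.5 kcal/mol above the minimum at the product end of the path. The calculation puts the step at a reaction energy of -43.0 kcal/mol at B3LYP-D3(BJ)/def2-SVP in the gas phase, in electronic energy, between the minima at the two ends of the path.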